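`O=c1o[cH:1][c:9](C(F)(F)F)[cH:7][cH:8]1.CO[C:3]#[C:5]C>>CO[C:3]1=[C:5](C)[C@@H:8]2C(=O)O[C@H:1]1[C:9](C(F)(F)F)=[CH:7]2`

`O=c1o[cH:1][c:9](C(F)(F)F)[cH:7][cH:8]1.C[C:5]#[C:3]Br>>C[C:5]1=[C:3](Br)[C@@H:1]2OC(=O)[C@H:8]1[CH:7]=[C:9]2C(F)(F)F`

The pair shown is made of two reactions of a single class: each time, from left to right as drawn, a Diels-Alder reaction of a 2-pyrone with an alkyne.

The single change between the two structures is the group on C3: a methoxy group in the methoxy member, a bromine atom in the bromo member. On the left-hand side of each reaction stand two separate molecules: the pyrone, which carries a trifluoromethyl group on C9, and an alkyne, whose triple bond joins C3 to C5 and whose C5 carries a methyl group. On the right-hand side stands one bridged bicyclic molecule with C1 and C8 as its bridgeheads. Three bridges of two atoms link them: C3 and C5; C9 and C7; the ring oxygen and the carbonyl carbon. In both members, two bonds are new on the right-hand side: C8-C5 and C1-C3. No bond between two atoms is gone; what alters elsewhere is bond order. C5-C3 drops to a double bond. With the pyrone drawn with alternating bonds, C9-C1 and C8-C7 drop to single bonds, and C7-C9 rises to a double bond. The changed group sits directly on an atom whose bonds change: on the left-hand side, C3 is one end of the triple bond; on the right-hand side, C3 is one end of the double bond C5-C3 and of the new bond C1-C3.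

Reactants and products keep the structures optimised at B3LYP-D3(BJ)/def2-SVP, at whichever level their energy is computed; either member's reaction energy is a difference between the separate, relaxed molecules of the two sides: right-hand side less left-hand side; a difference of 1.0 kcal/mol or less is too close to call; above that, the lower reaction energy is the more negative or less positive one; neither the kind of energy nor the medium changes: each number is an electronic reaction energy in the gas phase.

At B3LYP/def2-SVP, -34.7 kcal/mol is computed as the reaction energy of the methoxy member, -33.1 kcal/mol as that of the bromo member; the difference comes to 1.6 kcal/mol, and the lower value belongs to the methoxy member.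

At B3LYP-D3(BJ)/def2-SVP the methoxy member shows a reaction energy of -44.3 kcal/mol, the bromo member one of -43.0 kcal/mol: the methoxy member is lower in reaction energy by 1.3 kcal/mol.

The difference, the bromo member's reaction energy less the methoxy member's, is what a formal exchange would cost or give: the bromo member's reaction forwards together with the methoxy member's backwards.

Between B3LYP/def2-SVP and B3LYP-D3(BJ)/def2-SVP the shifts in reaction energy are -9.6 kcal/mol for the methoxy member, -9.9 kcal/mol for the bromo member; the difference reads +1.6 kcal/mol at B3LYP/def2-SVP and +1.3 kcal/mol at B3LYP-D3(BJ)/def2-SVP and so changes by 0.3 kcal/mol.

For this class the count runs over 550 pairs, which draw on 320 reactions: 1.2 kcal/mol is the median size of a difference's change, 8.9 kcal/mol that of a reaction energy's shift; in eight pairs out of ten the change is 2.3 kcal/mol or less; ranking is possible at B3LYP/def2-SVP for 433 pairs: at B3LYP-D3(BJ)/def2-SVP the ranking comes out the same in 377, opposite in 4, too close to call in 52; this pair was itself counted for the class.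

Looking ahead to the next pair of this class, carry the difference at B3LYP/def2-SVP over unchanged; eight times out of ten the difference at B3LYP-D3(BJ)/def2-SVP lies within 2.3 kcal/mol of that; in 377 of the 433 ranked pairs the lower member stays the same; one reaction energy alone shifts by 8.9 kcal/mol in the median, at least double the 1.2 kcal/mol of a difference; the counts compare one setting with the other and give no verdict on either level.

This pair: a change of 0.3 kcal/mol in the difference, within the 2.3 kcal/mol that covers eight pairs in ten; the ranking is the same both times: the methoxy member lies lower at B3LYP/def2-SVP and at B3LYP-D3(BJ)/def2-SVP.

How often such an estimate holds was counted on some computed cases of the class; for further cases it may hold less often.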